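What happens to the atoms in this step, and how much room do I allow on the barrier of the next step like it?

Begin with the groups in the drawing, `[H]/N=[C:5](/C/C(=N\[H])[C:1](N)=[O:9])[CH3:6]>>[H]/N=[C:5]1/C/C(=N\[H])[C:1](N)([CH3:6])[O:9]1`: C1 is an amide carbon, bearing an amino group and the double bond to O9, and its neighbour is an imine carbon; C5 is a second imine carbon, bearing the methyl carbon C6 and a methylene carbon. In this step, as in every member of its class, a carbon-carbon bond forms, a carbon-oxygen bond forms, a carbon-carbon bond breaks and a carbon-oxygen double bond becomes a single bond; the members are steps that start from one molecule, all from two public data sets and recomputed here. The sorting looks at the changing bonds and at which of them share an atom, at nothing beyond in the molecule; the members hold up to 10 non-hydrogen atoms.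

Now let us place those changes on the atoms. The methylene carbon is bonded to the imine carbon next to C1, so C5 and C1 are the two ends of one chain of four carbons. On the methyl side, C6-C5 breaks and C6-C1 forms. On the oxygen side, C5-O9 forms and C1-O9 drops to a single bond. At the saddle point, C1, O9, C5 and C6 form a ring of four atoms. The product, `[H]/N=[C:5]1/C/C(=N\[H])[C:1]([CH3:6])(N)[O:9]1`, has a new five-membered ring of four carbons and one oxygen, closed by O9. In it C1 bears the amino group, the methyl group and O9, while C5 bears O9 beside its imine nitrogen.

Geometries from B3LYP-D3(BJ)/def2-SVP; on them electronic energies in the gas phase, barriers from the minimum at the reactant end of the path. Between B3LYP-D3(BJ)/def2-SVP and ωB97M-V/def2-TZVP this step's barrier moves by +3.6 kcal/mol: from 84.3 kcal/mol to 87.9 kcal/mol. The class's own record, 119 steps computed alike: a median move of -0.3 kcal/mol, eight of ten from -3.0 kcal/mol to +3.2 kcal/mol: this step lies over the upper end of that span. A small median move, -0.3 kcal/mol: what counts on a next step of this class computed alike is the allowance, 3.5 kcal/mol around the barrier at B3LYP-D3(BJ)/def2-SVP with the median added: it held in eight of ten or more of these steps. Left as it stands, this step's 84.3 kcal/mol at B3LYP-D3(BJ)/def2-SVP lies 3.6 kcal/mol from its barrier at ωB97M-V/def2-TZVP; with the median added the sum reads 84.0 kcal/mol and misses by 3.9 kcal/mol: outside the allowance; on this step the median added makes the miss larger, not smaller. This step is one of the 119 steps counted.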